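Let us start with what the forecaster had on the board and what it lacked. It had the drawn structures, the list of bonds that change, the method and the medium. It had no energy, no length and no bond order from the calculation.

The reactant is `[H]/N=C/N(C)CCCO`, and with labels the step is `[H]/N=C/N(C)C[CH2:6][CH2:9][OH:1]>>[H]/[O+:1]=[C-:9]\[H].[H]/N=C/N(C)C[CH3:6]`. C9 is the carbon that carries the hydroxyl oxygen O1, and C6 is the methylene carbon next to it. C9-C6 breaks, C9-H9 breaks and C6-H9 forms. What leaves is the small fragment `[H]/[C-:9]=[O+:1]\[H]`, with a two-coordinate carbon beside O1, and what remains is `[H]/N=C/N(C)C[CH3:6]`, which keeps the amidine arm. At the saddle point C9, C6 and H9 make a ring of three atoms, and O1 stands outside it.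

Now the reasoning from the structures alone. The forecaster read the step backwards, as a divalent carbon inserting into a carbon-hydrogen bond, and it reasoned that such an insertion should cost next to nothing once the fragments meet. The forward barrier was therefore expected to lie only a little above the reaction energy. The forecaster judged that reaction energy to be very large, because two strong bonds would be traded for one bond and a high-energy divalent carbon. The forecaster thought the amidine group a spectator, and it thought the hydroxyl lone pair the only support for the new carbon centre. From all this the forecaster concluded that the transition state should come late and should look like the products. It pictured C9-C6 as already largely severed, and it pictured H9 between the two carbons with its bond to C9 clearly lengthened.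

We go to the optimised geometry, bond by bond. The carbon-carbon bond starts with C9-C6 measuring 1.53 Å at the reactant end of the path, and the saddle point has C9-C6 measuring 2.25 Å at the transition state. The forecast of 2.30 Å for C9-C6 came out 0.05 Å too long, which counts as a hit. Next the hydrogen that moves. We find C9-H9 measuring 1.11 Å at the reactant end of the path and then C9-H9 measuring 1.23 Å at the transition state. On this length, the forecast of 1.32 Å for C9-H9 came out 0.09 Å too long, which counts as a hit. On the other side of H9 the calculation puts C6-H9 measuring 1.39 Å.

Before any energy goes on the board we fix the convention: energies are given in electronic energy at ωB97M-V/def2-TZVP//B3LYP-D3(BJ)/def2-SVP in the gas phase, unless something else is named, and a barrier is counted from the minimum at the reactant end of the path. The climb comes out as a barrier of 89.5 kcal/mol in electronic energy above the minimum at the reactant end of the path at ωB97M-V/def2-TZVP//B3LYP-D3(BJ)/def2-SVP in the gas phase. The blind forecast of 78.0 kcal/mol for the barrier in electronic energy above the minimum at the reactant end of the path at ωB97M-V/def2-TZVP//B3LYP-D3(BJ)/def2-SVP in the gas phase came out 11.5 kcal/mol too low.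

What remains is where on the path this saddle point stands, and for that we need bond orders. A word on definitions: charges are IAO charges and bond orders are Wiberg bond orders in the IAO basis, at B3LYP-D3(BJ)/def2-SVP. For the bond that forms, C6-H9 has made 36% of its change in bond order at the transition state. For the two that break, C9-H9 has made 37% of its change in bond order, and C9-C6 has made 46% of its change in bond order. Across the set, on average the three forming and breaking bonds stand at 40% of their change in bond order. As for the position, the blind forecast that the transition state would be late does not hold: this is an early transition state.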